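`[Pd+:2]<-1([CH2:1][CH2:6]c2ccc(cc2C)OCc2cc(ccc2OC)C(=O)N)<-[n:5]2ccc(cc2-c2[n:3]1ccc(c2)C(C)(C)C)C(C)(C)C>>[PdH+:2]<-1<-2(<-[n:3]3ccc(C(C)(C)C)cc3-c3[n:5]2ccc(c3)C(C)(C)C)<-[CH:6](=[CH2:1]1)c1ccc(OCc2cc(C(=O)N)ccc2OC)cc1C`

From the far end, a primary amide sits on a benzene ring opposite a methoxy group, and an oxymethylene bridge leads from that ring to another benzene ring, whose methyl group stands beside the bond to C6. C6 carries H6 and bonds C1, and C1 bonds Pd2, which also takes N3 and N5 from linked pyridine rings, each with a tert-butyl group. What happens here is the loss of a beta hydrogen from a cationic palladium alkyl to the metal. In the starting complex Pd2 carries di-tert-butylbipyridine. A neural network potential named OrbMol v2 provided the coordinates and energies. At the start H6 and C6 are held by Pd2 in an agostic contact that is not drawn. By the drawing, Pd2-H6 forms, and C6-H6 breaks; C6 joins Pd2 as part of the bound alkene. On Pd2, C1 lies opposite N5 at the start and the former H6 opposite N3 at the end, and no rearranged form was calculated. The system is a singly charged cation, treated without a counterion. This is one step of the cycle, from a complex taken as formed.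

The forecaster worked from the structures, the kind of step and a remark on the starting form, with no number. The forecaster reasoned that the agostic contact had already paid for much of the bond reorganisation, leaving only a short slide of H6 onto Pd2 with little motion of the heavy atoms, and settled on a small barrier. The bipyridine was taken as a rigid, fairly weak donor that left the metal electrophilic, which favoured the agostic contact but gave the hydride only modest support, while the remote tert-butyl groups added slight electron donation. The forecaster judged that H6, once opposite N3, weakened the hold of that nitrogen on the metal. The aryl group on C6 was seen to help the end form by conjugating with the new double bond, yet the electron-rich ring and its ortho methyl group were taken to make the alkene a poorer, more crowded side-on partner and perhaps to lend the alkyl form some stabilisation; counting the ring's electron richness against binding was probably a mistake, as electron-rich styrenes usually bind cationic palladium more strongly. On balance the forecaster placed the hydride alkene complex slightly uphill, with an even smaller barrier for the return. The saddle point was therefore called late, with Pd2-H6 almost a full hydride bond and C6-H6 largely broken.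

OrbMol v2 aims to copy ωB97M-V/def2-TZVPD, and a small network taught at that level on like steps corrected the electronic energies. The electronic energies include no zero-point energy, and a hydrogen moves in this step. Gas-phase electronic energy is meant, measured from the first minimum. The calculation gives a barrier of 4.0 kcal/mol. The barrier belongs to one initial conformer. The forecast of 5.0 kcal/mol for the barrier came out 1.0 kcal/mol too high. Counted from the start, the final form is 3.5 kcal/mol lower, and for end minus start the guess was 3.0 kcal/mol, 6.5 kcal/mol too high.

Pd2-C6 goes from 2.27 Å in the reactant form to 2.23 Å at the transition state. Pd2-C1 is 1.99 Å in the reactant form, 2.08 Å at the saddle and 2.19 Å in the product form. C1-C6 is 1.48 Å in the reactant form, 1.41 Å in the transition structure and 1.37 Å in the product form. Pd2-N3 comes to 2.14 Å in the transition state, against 2.07 Å in the reactant form and 2.17 Å in the product form. In the reactant form Pd2-N5 is 2.15 Å, at the saddle point 2.11 Å, in the product form 2.06 Å. At the transition state the angle C1-Pd2-N3 comes to 100°; it is 104° in the reactant form and 104° in the product form. At the saddle point Pd2-H6 is 1.54 Å, in the product form 1.52 Å; the forecast of 1.59 Å for Pd2-H6 at the saddle proved 0.05 Å too long. C6-H6 goes from 1.22 Å in the reactant form to 1.71 Å in the transition state; for C6-H6 at the transition state the guess stood at 1.53 Å, 0.18 Å too short.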